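In `C=[C:2]1[O:4][C:7](=O)[C@@:6]1(C)C(=O)C(F)(F)F>>C=[C:2]=[O:4].C[C:6](C(=O)C(F)(F)F)=[C:7]=O` two bonds have to break: C6-C2 and C7-O4. As drawn, from left to right, this step is a [2+2] cycloreversion of a 4-alkylidene beta-lactone to two ketenes. The reactant `C=[C:2]1[O:4][C:7](=O)[C@@:6]1(C)C(=O)C(F)(F)F` contains a four-membered ring of C2, O4, C7 and C6. C2 carries a methylene group outside the ring by a double bond. C7 is the carbonyl carbon of the lactone, bonded to O4 and C6. C6 is a stereocentre and bears a methyl group and a second carbonyl group, which in turn carries a trifluoromethyl group. With C6-C2 gone, C6 stays bonded to C7 alone among the ring atoms, and C6-C7 rises to a double bond. With C7-O4 gone, O4 stays bonded to C2 alone among the ring atoms, and O4-C2 rises to a double bond. The atoms C2 and O4 belong, with the methylene group, to the unsubstituted ketene `C=C=O`. The atoms C6 and C7 belong to the other ketene `C[C:6](=[C:7]=O)C(=O)C(F)(F)F`, which is disubstituted at C6. A barrier is counted from the reactant at its lowest located minimum; a solvent model enters by single points alone, on the geometries optimised in the gas phase; barriers are told in electronic energy, at B3LYP-D3(BJ)/def2-SVP. This step's barrier is 46.1 kcal/mol in the gas phase and 44.8 kcal/mol in a conductor-like polarizable continuum model of toluene, and the shift is -1.3 kcal/mol. Across the 55 steps counted in this class, the shift of the barrier has -2.5 kcal/mol as its median and -3.6 kcal/mol to -1.5 kcal/mol as the span of eight in ten; this step, itself counted, lies above that span. If a further step of this class is in question, the class's rule gives that step's barrier in the conductor-like model of toluene as the one in the gas phase less 2.5 kcal/mol, in most cases within 1.1 kcal/mol (so far does the span reach from its median); the margin tells how well the one medium's barrier can stand in for the other's, nothing on the continuum model's accuracy. On the present step 46.1 kcal/mol less 2.5 kcal/mol comes out at 43.6 kcal/mol, while the conductor-like model of toluene gives 44.8 kcal/mol, and that leaves 1.2 kcal/mol, outside the margin; had nothing been taken off, 1.3 kcal/mol would lie between the two.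

How often such an estimate holds was counted on some computed cases of the class; for further cases it may hold less often.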